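In the reaction as drawn, `CC(C)(C)/[N:9]=[C:2](\C)[N-:6][N+:8]#[C:7]C>>CC(C)(C)[n:9]1[c:7](C)[n:8][n:6][c:2]1C`, a tert-butyl group sits on N9, and a methyl group sits on each of C2 and C7. The step drawn here, read from left to right, is a ring closure of an N-imidoyl nitrile imine to a 4H-1,2,4-triazole. The molecule on the left is an open chain with no ring. N9 is double-bonded to C2, and C2 is singly bonded to N6, which carries a formal negative charge. N6 is bonded in turn to N8, which carries a formal positive charge and a triple bond to C7. The two charges cancel, so the molecule is neutral overall. The molecule on the right holds one five-membered ring of three nitrogens and two carbons, and it carries no formal charge. One bond is new on this side: C7-N9 forms and closes the ring, and N9 now has three bonds to carbon. No bond is gone from the drawing. In the product written with localised double bonds, C2-N9 drops to a single bond, N6-C2 rises to a double bond, and C7-N8 drops to a double bond. Both levels are run on one set of geometries, from B3LYP-D3(BJ)/def2-SVP; a reaction energy is the difference between the reactant and the product, each at its lowest located minimum; the comparison is of electronic energies in the gas phase. This step's reaction energy is -53.3 kcal/mol at B3LYP-D3(BJ)/def2-SVP and -51.7 kcal/mol at B3LYP-D3(BJ)/def2-TZVP: a shift of +1.6 kcal/mol. Within the class, over 33 counted steps, the shift has its median at +1.2 kcal/mol; +1.0 kcal/mol to +2.2 kcal/mol holds eight of ten; this step is among those counted and lies inside that span. For a further step of this class, the class's rule gives that step's reaction energy at B3LYP-D3(BJ)/def2-TZVP as the one at B3LYP-D3(BJ)/def2-SVP plus 1.2 kcal/mol, give or take 1.0 kcal/mol (how far that span reaches from its median); what the margin covers is the shift's spread among the counted steps, not the error of either level. Applied to this step, the rule turns -53.3 kcal/mol into -52.1 kcal/mol (plus 1.2 kcal/mol), where B3LYP-D3(BJ)/def2-TZVP gives -51.7 kcal/mol, 0.4 kcal/mol away, inside the margin. With the geometries unchanged, a better level, ωB97M-V/def2-TZVP, gives this step a reaction energy of -60.2 kcal/mol.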